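The bonds to be made and broken in `C[C:9]#[N+:1][N-:8][C:5](F)=[C:2](C)[CH3:3]>>C/[CH:9]=[N:1]/[N:8]=[C:5](/F)[C:2](C)=[CH2:3]` are H3-C9, which forms, and H3-C3, which breaks. Along the chain of the reactant, C9 is the nitrile carbon, triply bonded to N1; N1 is joined to N8, N8 to C5, and C5, which carries fluorine, is double-bonded to C2. C2 carries two methyl groups, and C3 is the carbon of one of them, the source of H3. The hydrogen thus travels from one end of the chain to the other. In the product, C3-C2 and C5-N8 are drawn double, C2-C5 is drawn single and N1-C9 is drawn double. As drawn, from left to right, this step is a [1,6] shift of hydrogen from a methyl group, cis to the dipole on the far carbon of the vinyl group, to the nitrile carbon of an N-vinyl nitrile imine, giving an azine. This shift is one of two rival steps of this nitrile imine, and this calculation does not show it to beat the other, ring closure to a 4H-pyrazole; with fluorine on its inner carbon the product has an azine's skeleton, but strictly it is a hydrazonoyl fluoride.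

The saddle point and the minima on both sides were optimised at B3LYP-D3(BJ)/def2-SVP in the gas phase. The two other levels, B3LYP-D3(BJ)/def2-TZVP and B3LYP/6-31G(d), are single points on those optimised structures. How high does the saddle point stand above the reactant, what reaction energy belongs to the step, and how far do these numbers differ from level to level? Here, unless the sentence names something else, read every energy as electronic energy at B3LYP-D3(BJ)/def2-SVP in the gas phase and every barrier as measured from the reactant at its lowest located minimum. The level of the geometry itself yields a barrier of 24.7 kcal/mol in electronic energy above the reactant at its lowest located minimum at B3LYP-D3(BJ)/def2-SVP in the gas phase. The product lies at a reaction energy of -20.8 kcal/mol in electronic energy between the reactant and the product, each at its lowest located minimum at B3LYP-D3(BJ)/def2-SVP in the gas phase.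

Next comes the single point that changes the basis set alone, which yields a barrier of 24.7 kcal/mol in electronic energy above the reactant at its lowest located minimum at B3LYP-D3(BJ)/def2-TZVP//B3LYP-D3(BJ)/def2-SVP in the gas phase. For the overall step, the calculation has a reaction energy of -22.9 kcal/mol in electronic energy between the reactant and the product, each at its lowest located minimum at B3LYP-D3(BJ)/def2-TZVP//B3LYP-D3(BJ)/def2-SVP in the gas phase. In electronic energy in the gas phase, the change from B3LYP-D3(BJ)/def2-SVP to B3LYP-D3(BJ)/def2-TZVP//B3LYP-D3(BJ)/def2-SVP moves the barrier, counted from the reactant at its lowest located minimum, by 0.0 kcal/mol: the two values count as about the same.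

The remaining single point drops the dispersion correction and brings another basis set, and its saddle point stands at a barrier of 25.9 kcal/mol in electronic energy above the reactant at its lowest located minimum at B3LYP/6-31G(d)//B3LYP-D3(BJ)/def2-SVP in the gas phase. The overall step there comes to a reaction energy of -22.4 kcal/mol in electronic energy between the reactant and the product, each at its lowest located minimum at B3LYP/6-31G(d)//B3LYP-D3(BJ)/def2-SVP in the gas phase. In electronic energy in the gas phase, the change from B3LYP-D3(BJ)/def2-SVP to B3LYP/6-31G(d)//B3LYP-D3(BJ)/def2-SVP raises the barrier, counted from the reactant at its lowest located minimum, by 1.2 kcal/mol.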